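Notes to self on the ring opening of `CC[C@H]1CCCO1` to `CC[C-]=[O+]CCC`. The forecaster's first thought was that the step should be read backwards. It pictured the reverse as a carbene carbon inserting into a carbon-hydrogen bond held nearby by the tether. To the forecaster that was the handiest way to reach an estimate.

What the drawings say, before any estimate. The labelled reaction is `CC[C@@H:5]1[O:8]CC[CH2:4]1>>CC[C-:5]=[O+:8]CC[CH3:4]`. C5 is the ring carbon that carries the ethyl group, H5 and the ring oxygen O8. C4 is its carbon neighbour in the five-membered ring. C5-C4 breaks, which opens the ring. C5-H5 breaks as well, and C4-H5 forms, so C4 ends as the methyl end of a propyl chain on O8. In the product C5 is drawn with a negative formal charge and O8 with a positive one, with a double bond between them. The three reacting atoms C5, C4 and H5 make a ring of three atoms at the saddle point.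

Now the forecaster's chain of thought on the barrier. The forecaster reasoned that the insertion direction should release a lot of energy and should cost only a small climb. It thought that the lone pair on O8 would feed the empty orbital on C5, and that this would make the open product less unstable and push the insertion climb up somewhat. The forecaster argued that trading a carbon-carbon and a carbon-hydrogen bond for one new carbon-hydrogen bond should still cost a great deal. The forward barrier, it reasoned, should equal that cost plus the insertion climb.

On the look of the saddle point, the forecaster reasoned that so costly a step should place the transition state close to the open side. It expected C5-C4 to be essentially gone there. It expected H5 to be clearly loosened from C5 while still in transit.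

Then the calculation, geometry to begin with. At the start the calculation gives C5-C4 measuring 1.53 Å at the reactant end of the path and C5-H5 measuring 1.11 Å. At the saddle point it gives lengths of 1.34 Å for C4-H5 and 1.28 Å for C5-H5 and 2.26 Å for C5-C4 at the transition state. On the two bonds to the hydrogen, C4-H5 at the transition state, 1.34 Å, is longer than C5-H5, 1.28 Å. The saddle point has a single imaginary frequency of 1037i cm-1. For the motion in that mode, of the stretching of the three forming and breaking bonds in the imaginary mode, C4-H5 makes up 67%, and of the stretching of the three forming and breaking bonds in the imaginary mode, C5-C4 makes up 2%.

A convention I need before going on: by bond order is meant the Wiberg bond order in the IAO basis, by charge the IAO charge. The calculation finds a C4-H5 bond order of 0.42 at the transition state, a C5-H5 bond order of 0.52 and a C5-C4 bond order of 0.46. For the bond to oxygen it finds a C5-O8 bond order of 1.16. As an overall figure, the three forming and breaking bonds have made 47% of their change in bond order on average. The calculation also gives a synchronicity of 0.93 at the transition state, and the path runs in one stage. The charge on the carbon that is left behind goes from 0.11 e on C5 at the reactant end of the path to -0.04 e on C5 at the transition state.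

Energies next, and their convention: the level is B3LYP-D3(BJ)/def2-SVP in the gas phase and the energies are given in electronic energy, unless something else is named; a barrier is counted from the minimum at the reactant end of the path. The calculation gives a reaction energy of 64.4 kcal/mol in electronic energy between the minima at the two ends of the path at B3LYP-D3(BJ)/def2-SVP in the gas phase. For the climb it gives a barrier of 85.3 kcal/mol in electronic energy above the minimum at the reactant end of the path at B3LYP-D3(BJ)/def2-SVP in the gas phase.

Verdicts, item by item. On the climb: the blind forecast of 72.0 kcal/mol for the barrier in electronic energy above the minimum at the reactant end of the path at B3LYP-D3(BJ)/def2-SVP in the gas phase came out 13.3 kcal/mol too low. On where the saddle point sits along the path: the blind forecast that the transition state would be late does not hold: the transition state is central. On the old bond to the hydrogen: the blind forecast of 1.40 Å for C5-H5 at the transition state came out 0.12 Å too long, which counts as a hit. On the ring bond: the forecast of 2.35 Å for C5-C4 came out 0.09 Å too long, which counts as a hit.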